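The structure `C/[N:2]=[N+:5](\C)[N-:7]c1ccccc1Cl` is a chain of three nitrogens, N2, N5 and N7. N2 carries a methyl group and is drawn with a double bond to N5. N5, the middle nitrogen, carries a second methyl group and a formal positive charge. N7 carries a formal negative charge and a phenyl ring, and that ring has a chlorine on the carbon next to the one attached to N7. The partner `Br[C:3]#[CH:6]` is an alkyne of two carbons: C3 carries bromine, C6 carries hydrogen, and C3-C6 is drawn as a triple bond. N2 and N7 stand at the two ends of a chain of three atoms, and C3 and C6 are a unit of two atoms, so joining end to end closes a ring of five. The reaction as drawn is `C/[N:2]=[N+:5](\C)[N-:7]c1ccccc1Cl.Br[C:3]#[CH:6]>>C[N:2]1[N:5](C)[N:7](c2ccccc2Cl)[CH:6]=[C:3]1Br`. Two bonds form, N2-C3 and N7-C6: the nitrogen with the methyl group binds the carbon with the bromine, and the nitrogen with the aryl group binds the carbon with the hydrogen. N2-N5 drops to a single bond, and C3-C6 drops to a double bond. The product ring runs N2, N5, N7, C6, C3 and back to N2. Each ring nitrogen in the product has three single bonds and bears no formal charge. Each methyl group stays on its nitrogen, and the chlorophenyl ring stays on N7. C3 has bromine, N2 and C6 as neighbours; C6 has hydrogen, N7 and C3. At the saddle point the reacting atoms form a ring of five atoms.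

Each number in a solvent rests on single points at the gas-phase geometries, in electronic energy at B3LYP-D3(BJ)/def2-SVP, and is set against the gas phase; the barrier is counted from the complex of the two partners; up to 0.5 kcal/mol counts as about the same. For this step the calculation gives a barrier of 17.3 kcal/mol in the gas phase. For acetonitrile, the conductor-like model raises the barrier by 0.8 kcal/mol; SMD lowers it by 0.3 kcal/mol: the second counts as about the same as in the gas phase. For toluene, the conductor-like model raises the barrier by 0.5 kcal/mol; SMD lowers it by 0.6 kcal/mol: the first counts as about the same as in the gas phase. In the conductor-like model the barrier comes out about the same in acetonitrile and in toluene: 0.3 kcal/mol apart. By charge is meant the IAO charge. The labelled atoms are the three chain nitrogens N2, N5 and N7 and the two alkyne carbons C3 and C6: N2-C3 and N7-C6 form, N2-N5 drops to a single bond, C3-C6 drops to a double bond, and N5-N7 is drawn single on both sides. Signs aside, the labelled atoms bear 0.27 e less charge at the transition state than at the reactant end of the path. In every 100 steps computed alike whose labelled atoms bear over 0.10 e less charge, signs aside, at the transition state, acetonitrile in the conductor-like model lowers the barrier in 31, raises it in 34 and leaves it about the same in 35: this step belongs to the 34 with the higher barrier; in SMD acetonitrile leaves this step's barrier about the same.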